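The forecaster pictured a cycloaddition in which a four-carbon chain adds across a triple bond to close a ring. The drawn structures are `[CH2:4]=[CH:8]/[CH:6]=[CH:7]/OC` and `[CH:1]#[C:9]C#N`, and the product is `CO[C@@H:7]1[CH:6]=[CH:8][CH2:4][C:9](C#N)=[CH:1]1`. In the chain, C7 carries the methoxy group and C4 is the methylene end. In the alkyne, C9 carries the cyano group and C1 carries a hydrogen atom. C4-C9 forms and C7-C1 forms, so a six-membered ring closes.

The forecaster reasoned that the methoxy group would push electron density toward C4. It reasoned that the cyano group would make C1 the most electron-hungry carbon of the alkyne. The forecaster judged that the given pairing would not join these two centres directly, and that this mismatch should add to the barrier. The forecaster thought that the linear alkyne would also have to bend, which should add further cost. Polarised frontier orbitals were expected to help, so the forecaster guessed a barrier of middling height. For the geometry, the forecaster expected the bond at C4 to be the tighter of the two new bonds. The bond at C7 was expected to remain the more open one, since the forecaster thought that the carbon bearing the methoxy group would have to pyramidalise. Both contacts should still be long at the saddle point, and from this incomplete bond making the forecaster inferred an early transition state.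

For naming the two molecules, partner A is `[CH2:4]=[CH:8]/[CH:6]=[CH:7]/OC`, which bears C4, C6, C7 and C8, and partner B is `[CH:1]#[C:9]C#N`, which bears C1 and C9. In the calculation, the path runs in one stage, and the reacting atoms form a ring of six atoms at the transition state. The optimised saddle point has a C4-C9 distance of 2.34 Å at the transition state. The forecast of 2.20 Å for C4-C9 came out 0.14 Å too short, which counts as a hit. The second contact shows a C7-C1 distance of 2.19 Å. On this length, the forecast of 2.32 Å for C7-C1 came out 0.13 Å too long, which counts as a hit. Set side by side, C7-C1 at the transition state, 2.19 Å, is shorter than C4-C9, 2.34 Å. The forecaster's guess that the bond at C4 would be the tighter of the two did not hold.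

The next question is how far the bonding has changed at that point. As a convention, the bond orders are of Wiberg's kind, in the IAO basis and the charges are IAO charges, at B3LYP-D3(BJ)/def2-SVP. By this count, C4-C9 has made 26% of its change in bond order at the transition state, and C7-C1 has made 32% of its change in bond order. For the pair, the two forming bonds have made 29% of their change in bond order on average. Within the chain the calculation finds a bond order of 1.57 for C4-C8, a bond order of 1.35 for C8-C6 and a bond order of 1.42 for C6-C7, and the alkyne keeps a bond order of 2.37 for C9-C1. As to the place of the saddle point on the path, the blind forecast that the transition state would be early holds: this is an early transition state. The charge flow is also computed: partner A has given up 0.18 e of charge at the transition state.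

What remains is the height of the climb. For the energies, unless something else is named, an energy here is an electronic energy at B3LYP-D3(BJ)/def2-TZVP on geometries from B3LYP-D3(BJ)/def2-SVP in the gas phase, and a barrier is counted from the separated molecules. It takes 16.0 kcal/mol of electronic energy to distort partner A into its transition-state shape at B3LYP-D3(BJ)/def2-SVP in the gas phase. It also takes 13.1 kcal/mol of electronic energy to distort partner B into its transition-state shape at B3LYP-D3(BJ)/def2-SVP in the gas phase. Against these stands an electronic interaction energy of -15.1 kcal/mol between the two distorted partners at the transition state at B3LYP-D3(BJ)/def2-SVP in the gas phase. The product side lies at a reaction energy of -55.2 kcal/mol in electronic energy between the separate, relaxed molecules of the two sides at B3LYP-D3(BJ)/def2-TZVP//B3LYP-D3(BJ)/def2-SVP in the gas phase. The climb itself comes out as a barrier in electronic energy above the separated molecules at B3LYP-D3(BJ)/def2-TZVP//B3LYP-D3(BJ)/def2-SVP in the gas phase that comes to 16.4 kcal/mol. The blind forecast of 17.0 kcal/mol for the barrier in electronic energy above the separated molecules at B3LYP-D3(BJ)/def2-TZVP//B3LYP-D3(BJ)/def2-SVP in the gas phase came out 0.6 kcal/mol too high, which counts as a hit.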